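`C[S@:9](=[N:4]S(=O)(=O)CC#N)[C:6](C)(C)[CH3:3]`

Sulfur S9 of the reactant `C[S@:9](=[N:4]S(=O)(=O)CC#N)[C:6](C)(C)[CH3:3]` bears a methyl group, a tert-butyl group attached through its quaternary carbon C6, and N4, to which it is drawn with a double bond; N4 in turn bears a sulfonyl group carrying a cyanomethyl group. C3 is one of the three methyl carbons of that tert-butyl group, and H3 is one of the hydrogens on C3. On the product side stand two molecules, the sulfenamide `C[S:9][NH:4]S(=O)(=O)CC#N` and the alkene `C[C:6](C)=[CH2:3]`. As drawn, from left to right, this step is a syn elimination of a sulfilimine over five centres, the nitrogen taking the beta hydrogen, giving an alkene and a sulfenamide. Two bonds of the reactant are gone on the product side, H3-C3 and C6-S9, and H3-N4 is new. C3-C6, a single bond in the reactant, rises to a double bond in the alkene, where C3 is the methylene end and C6 the end with the two remaining methyl groups. The sulfur-nitrogen bond is drawn double in the reactant and single in the sulfenamide. S9 is drawn as a stereocentre in the reactant, and the sulfur of the sulfenamide has no stereo mark. The four carbons of the tert-butyl group end up in the alkene, and every other heavy atom of the reactant in the sulfenamide. Both reaction energies are differences between the separate, relaxed molecules of the two sides, product side less reactant side; a single level serves throughout, B3LYP-D3(BJ)/def2-SVP in the gas phase, for geometries and harmonic frequencies too; the class is one in which one molecule becomes two. For this step the calculation gives a reaction energy of 4.9 kcal/mol in electronic energy and of 2.2 kcal/mol with zero-point energy: its correction is -2.7 kcal/mol. Zero-point energy is what vibrations hold even at absolute zero, and the correction is its change from the reactant side to the product side; two molecules made from one have fewer vibrations together than the one had. Across all classes, over 8,900 computed steps in which one molecule becomes two (none larger than 27 non-hydrogen atoms), the median correction is -3.7 kcal/mol, four in five from -5.0 kcal/mol to -2.4 kcal/mol; where no class is known, the rule by the count of molecules serves: take 3.7 kcal/mol off the electronic reaction energy and keep a margin of 1.3 kcal/mol. -2.6 kcal/mol is the median correction of 95 counted steps of this one class; four in five of them lie from -3.0 kcal/mol to -2.3 kcal/mol; the step told here stands inside that range. The reaction energy with zero-point energy of a further step of this class is estimated as its electronic reaction energy less 2.6 kcal/mol, the margin being 0.4 kcal/mol, and at least four in five of the counted corrections lie that near the median; neither margin says how accurate a reaction energy is at this level: each measures the spread of the correction. Worked on this step, the rule by the count of molecules gives 1.2 kcal/mol; the calculation has 2.2 kcal/mol; the two lie 1.0 kcal/mol apart, inside the count's margin of 1.3 kcal/mol. With the class known, 4.9 kcal/mol less 2.6 kcal/mol comes to 2.3 kcal/mol, which leaves 0.1 kcal/mol to the computed 2.2 kcal/mol, inside the class's margin of 0.4 kcal/mol; here the class's rule comes nearer.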